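Bonds to make and break in `N#Cc1ccc([C:3](=[O:2])[N-:5][N+:6]#[C:9]c2ccccc2)cc1>>N#Cc1ccc(-[c:3]2[o:2][c:9](-c3ccccc3)[n:6][n:5]2)cc1`: C9-O2 is the one new connection, and everything else that changes is a change of bond order. The step drawn here, read from left to right, is a ring closure of an N-acyl nitrile imine to a 1,3,4-oxadiazole.

Reactant side, for my own reference. It is an open chain, neutral overall, with formal charges on two neighbouring nitrogens: N5 carries the minus and N6 carries the plus. C3 is a carbonyl carbon, double-bonded to O2 and single-bonded to N5, and N5 is joined to N6. N6 is triple-bonded to C9, the carbon at the far end of the chain, and C9 has just two neighbours: N6 and a phenyl group. The other substituent on C3 is a benzene ring with a cyano group para to the point of attachment.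

Product side. This molecule has no formal charges at all. Its central ring has five members: one oxygen, two adjacent nitrogens and two carbons. O2 now bridges C3 and C9, and the two aryl groups stand on those two ring carbons, one on each side of O2. Writing the ring with alternating bonds, C3-O2 drops to a single bond and N5-C3 rises to a double bond. C9-N6, triple in the reactant, is a double bond in that drawing. Each nitrogen now has two ring neighbours and one double bond to carbon.

By reaction energy is meant the difference between the reactant and the product, each at its lowest located minimum; the energies are electronic, in the gas phase; the geometries come from B3LYP-D3(BJ)/def2-SVP and stay the same at both levels. This step's reaction energy reads -31.1 kcal/mol at B3LYP-D3(BJ)/def2-SVP and -30.1 kcal/mol at B3LYP-D3(BJ)/def2-TZVP, a shift of +1.0 kcal/mol. Among the 134 steps counted for this class, the shift has its median at +0.9 kcal/mol; +0.1 kcal/mol to +1.4 kcal/mol holds eight of ten; this step, one of those counted, lies inside that span. Given a further step of the class, its reaction energy at B3LYP-D3(BJ)/def2-SVP plus 0.9 kcal/mol stands for the one at B3LYP-D3(BJ)/def2-TZVP, allowing 0.8 kcal/mol, that span's farthest reach from its median; such a margin covers the move from one level to the other and says nothing of the error left at the second. For this step the rule yields -31.1 kcal/mol plus 0.9 kcal/mol, that is -30.2 kcal/mol, against -30.1 kcal/mol at B3LYP-D3(BJ)/def2-TZVP, 0.1 kcal/mol away, inside the margin. For steps of this kind the more reliable ωB97M-V/def2-TZVP puts the reaction energy about 10 kcal/mol lower than B3LYP-D3(BJ)/def2-TZVP does, which would make it about -40 kcal/mol for this step.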